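Across `Fc1ccc(-[c:1]2cc[c:11]([O:5][CH2:4][CH:2]=[CH2:8])[cH:9][cH:7]2)cc1>>Fc1ccc([C:1]2=[CH:7][C@@H:9]([CH2:8][CH:2]=[CH2:4])[C:11](=[O:5])C=C2)cc1`, the bond C9-C8 has to form and the bond O5-C4 has to break. O5 leaves the three-carbon chain at C4 and stays on the ring at C11, and the other end of the chain, C8, becomes attached to the ring carbon C9. Among the labelled atoms, four further bonds in or on the ring and two of the chain change with them. C11-O5 rises to a double bond, and C4-C2 rises to a double bond. C2-C8 drops to a single bond. C9-C11 and C9-C7 each drop to a single bond, and C7-C1 rises to a double bond. As drawn, C9 ends up carrying a hydrogen and the chain, and the fluorinated ring on C1 stays unchanged.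

The step drawn here, read from left to right, is a Claisen-type [3,3]-sigmatropic rearrangement of an allyl vinyl or allyl aryl ether, sulfide or amine.

The saddle point and the minima on both sides were optimised at B3LYP-D3(BJ)/def2-SVP in the gas phase. At the saddle point, six of the eight labelled atoms form a ring in a boat shape, and a bond that changes lies outside that ring. Every other level named below is a single point on those optimised structures. How high is the barrier at each level, and how large is the shift from the level of the optimisation?

What follows is electronic energy at B3LYP-D3(BJ)/def2-SVP in the gas phase wherever nothing else is named, with each barrier counted from the reactant at its lowest located minimum. The starting point is the level of the optimisation itself. The calculation arrives at a barrier of 38.2 kcal/mol in electronic energy above the reactant at its lowest located minimum at B3LYP-D3(BJ)/def2-SVP in the gas phase. For the two sides of the step it has a reaction energy of 11.3 kcal/mol in electronic energy between the separate, relaxed molecules of the two sides at B3LYP-D3(BJ)/def2-SVP in the gas phase.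

What do the same structures yield at the next level? The computed climb is a barrier of 39.6 kcal/mol in electronic energy above the reactant at its lowest located minimum at B3LYP/6-31G(d)//B3LYP-D3(BJ)/def2-SVP in the gas phase. Its counterpart for the two sides of the step is a reaction energy of 13.3 kcal/mol in electronic energy between the separate, relaxed molecules of the two sides at B3LYP/6-31G(d)//B3LYP-D3(BJ)/def2-SVP in the gas phase. And the shift? In electronic energy in the gas phase, the change from B3LYP-D3(BJ)/def2-SVP to B3LYP/6-31G(d)//B3LYP-D3(BJ)/def2-SVP raises the barrier, counted from the reactant at its lowest located minimum, by 1.4 kcal/mol.

Next comes a third level: what does it give for this saddle point? The calculation yields a barrier of 45.4 kcal/mol in electronic energy above the reactant at its lowest located minimum at M06-2X/6-311+G(d,p)//B3LYP-D3(BJ)/def2-SVP in the gas phase. The two sides of the step stand at a reaction energy of 11.3 kcal/mol in electronic energy between the separate, relaxed molecules of the two sides at M06-2X/6-311+G(d,p)//B3LYP-D3(BJ)/def2-SVP in the gas phase. How large is the shift in this case? In electronic energy in the gas phase, the change from B3LYP-D3(BJ)/def2-SVP to M06-2X/6-311+G(d,p)//B3LYP-D3(BJ)/def2-SVP raises the barrier, counted from the reactant at its lowest located minimum, by 7.2 kcal/mol.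

That leaves one level. What comes out for the saddle point there? The computed result is a barrier of 45.5 kcal/mol in electronic energy above the reactant at its lowest located minimum at ωB97M-V/def2-TZVP//B3LYP-D3(BJ)/def2-SVP in the gas phase. Between the two sides of the step lies a reaction energy of 9.8 kcal/mol in electronic energy between the separate, relaxed molecules of the two sides at ωB97M-V/def2-TZVP//B3LYP-D3(BJ)/def2-SVP in the gas phase. What remains open is the last shift. In electronic energy in the gas phase, the change from B3LYP-D3(BJ)/def2-SVP to ωB97M-V/def2-TZVP//B3LYP-D3(BJ)/def2-SVP raises the barrier, counted from the reactant at its lowest located minimum, by 7.2 kcal/mol.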